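`O=[C:8]1[CH:2]=[CH:1][C@H:4]1c1ccncc1>>O=[C:8]=[CH:2]/[CH:1]=[CH:4]\c1ccncc1`

`C[Si](C)(C)O[C@@H:4]1[CH:1]=[CH:2][C:8]1=O>>C[Si](C)(C)O/[CH:4]=[CH:1]\[CH:2]=[C:8]=O`

Each of the two reactions drawn here, read from left to right, is an electrocyclic ring opening of a cyclobutenone to a vinylketene.

The single change between the two structures is the group on C4. In the 4-pyridyl member, C4 bears a six-membered pyridine ring, attached through the ring carbon para to the nitrogen. In the trimethylsiloxy member, C4 bears an oxygen that links it to a silicon carrying three methyl groups. The rest of the drawing is shared. Each reactant has a four-membered carbon ring, running C8, C2, C1, C4 and back to C8, with a carbonyl oxygen on C8 and a double bond between C2 and C1. C4 is the saturated ring carbon and also carries one hydrogen. In both reactions, one bond breaks, C8-C4, and no new bond forms between separate atoms. As drawn, C8-C2 rises to a double bond, C1-C4 rises to a double bond, and C2-C1 drops to a single bond. The changed group thus sits directly on an atom that loses a bond, at one end of the breaking link. Each product is an open chain: C8 carries a double bond to its oxygen and another to C2, and C4 is the far end of the chain, still bearing the member's group.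

Two barriers that lie 1.0 kcal/mol or less apart count as too close to call; the geometries come from B3LYP-D3(BJ)/def2-SVP for both levels; every barrier below is an electronic energy in the gas phase; the zero of both barriers is the reactant at its lowest located minimum.

At B3LYP/def2-SVP, the 4-pyridyl member has a barrier of 24.5 kcal/mol and the trimethylsiloxy member one of 34.8 kcal/mol; the 4-pyridyl member's is the lower by 10.3 kcal/mol.

At B3LYP-D3(BJ)/def2-SVP the calculation gives 23.6 kcal/mol for the 4-pyridyl member and 34.1 kcal/mol for the trimethylsiloxy member: the two lie 10.5 kcal/mol apart, and the 4-pyridyl member has the lower barrier.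

Set against B3LYP/def2-SVP, B3LYP-D3(BJ)/def2-SVP moves the 4-pyridyl member's barrier by -0.9 kcal/mol and the trimethylsiloxy member's by -0.7 kcal/mol; the gap between the two, counted as the trimethylsiloxy member's barrier less the 4-pyridyl member's, changes from +10.3 kcal/mol to +10.5 kcal/mol, by 0.2 kcal/mol.

For the 350 pairs counted in this class, which 307 reactions make up, the same change of level moves a barrier by 0.6 kcal/mol in the median and a pair's gap by 0.3 kcal/mol, sizes without sign; eight of ten gaps move by 0.7 kcal/mol or less; counted over the 221 pairs whose gap is called at B3LYP/def2-SVP: the same order at B3LYP-D3(BJ)/def2-SVP in 211, the other order in none, too close to call in 10; the count takes in this pair too.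

Turning to a further pair of the class, the gap at B3LYP-D3(BJ)/def2-SVP is usually found within 0.7 kcal/mol of the gap at B3LYP/def2-SVP; against a gap's 0.3 kcal/mol, a barrier's own median move is 0.6 kcal/mol: twice as much or more; how true either level is lies outside these numbers.

The gap of this pair moves by 0.2 kcal/mol, which lies within the 0.7 kcal/mol that covers eight cases of ten; and the order stands: the lower barrier is the 4-pyridyl member's at B3LYP/def2-SVP and at B3LYP-D3(BJ)/def2-SVP.

How often such an estimate holds was counted on some computed cases of the class; for further cases it may hold less often.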